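I start at the reactant end, with the two partners as drawn. This is the reaction: `CC(C)(C)[CH:1]=[N+:9]=[N-:3].c1coc([C:4]#[CH:5])n1>>CC(C)(C)[C@@H:1]1[N:9]=[N:3][C:4](c2ncco2)=[CH:5]1`. The step drawn here, read from left to right, is a 1,3-dipolar cycloaddition of a diazo compound to an alkyne.

Now I read the left side. C1 carries the tert-butyl group and one hydrogen. C1 is joined to N9, and N9 to N3. N9 bears the positive formal charge, N3 the negative one. In the other partner, C4 and C5 share a triple bond. C4 carries the oxazole ring through the ring carbon between oxygen and nitrogen. C5 carries one hydrogen.

Now the right side. Two bonds form: C1-C5 and N3-C4. I take that as settled by the drawing. C1, C5, C4, N3 and N9 then make one ring of five atoms. C1-N9 drops to a single bond. C5-C4 is drawn triple on the left and double on the right. N9-N3 is drawn double on both sides. The right side shows no formal charges. The oxazole ring stays on C4, and C5 keeps its hydrogen.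

So much for the drawing. Now I follow the path, and I need my conventions. Energies are given in electronic energy at B3LYP-D3(BJ)/def2-SVP in the gas phase and a barrier is counted from the complex of the two partners, unless something else is named. Also, by bond order is meant the Wiberg bond order in the IAO basis, by charge the IAO charge.

I watch two distances, C1-C5 and N3-C4. In the calculation, once 2% of the stretch of the path in which the bonds change lies behind, the electronic energy at B3LYP-D3(BJ)/def2-SVP in the gas phase has come to 9.1 kcal/mol above the complex of the two partners; C1-C5 measures 2.58 Å (bond order 0.08), N3-C4 measures 2.78 Å (0.04).

Where does the transition state lie? By the calculation, the transition state comes at 30% of the stretch of the path in which the bonds change.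

How high is that climb? The calculation gives a 14.8 kcal/mol barrier above the complex of the two partners, in electronic energy at B3LYP-D3(BJ)/def2-SVP in the gas phase. Right beside it stands a 16.4 kcal/mol barrier above the complex of the two partners, in electronic energy at ωB97M-V/def2-TZVP//B3LYP-D3(BJ)/def2-SVP in the gas phase.

Which of the two new bonds has come further at the transition state? In the optimised structure, C1-C5 is further along than N3-C4 at the transition state.

And how far have the two forming bonds come there? The two forming bonds have made 24% of their change in bond order at the transition state, on average: by that measure (under 40% early, over 60% late) it is early; where it lies on the way, in per cent of the stretch, is another measure.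

I take C1-C5 and N3-C4 once more. On the computed path, once 30% of the stretch of the path in which the bonds change lies behind, the electronic energy at B3LYP-D3(BJ)/def2-SVP in the gas phase has come to 14.8 kcal/mol above the complex of the two partners; C1-C5 measures 2.19 Å (bond order 0.33), N3-C4 measures 2.51 Å (0.18).

The path goes on beyond the point at 30% of that stretch: the energy there is still 67.2 kcal/mol above the minimum at the product end of the path. In the calculation the step has a reaction energy of -52.4 kcal/mol between the minima at the two ends of the path, in electronic energy at B3LYP-D3(BJ)/def2-SVP in the gas phase.

Do C1-C5 and N3-C4 change together or one after the other? Along the path C1-C5 changes before N3-C4.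

I pin each bond down in turn. C1-C5 has made half of its change by 40% of the stretch of the path in which the bonds change. N3-C4 has made half of its change by 64% of that stretch. Along the path the bonds change in one stage.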